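`COc1cccc([N+:9]([C-:7](C)[CH:1]=[CH2:4])=[CH2:5])c1`

What actually changes in this ring closure when the group on N9 is swapped for another?

Both reactions keep the same skeleton and the same reacting atoms: take the 3-methoxyphenyl member, `COc1cccc([N+:9]([C-:7](C)[CH:1]=[CH2:4])=[CH2:5])c1>>COc1cccc([N:9]2[C:7](C)=[CH:1][CH2:4][CH2:5]2)c1`, and the (trimethylsilyl)methyl member, `C[Si](C)(C)C[N+:9]([C-:7](C)[CH:1]=[CH2:4])=[CH2:5]>>C[Si](C)(C)C[N:9]1[C:7](C)=[CH:1][CH2:4][CH2:5]1`. In each, N9 bears a positive charge and a double bond to C5, and its neighbour C7 bears a negative charge, a methyl group and a vinyl group made of C1 and C4. The new bond in both is C5-C4. As drawn, N9-C5 drops to a single bond, C1-C4 drops to a single bond, and C7-C1 rises to a double bond. Each product holds a ring of five atoms.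

What differs is the group on N9, 3-methoxyphenyl in one member and (trimethylsilyl)methyl in the other. That group sits on N9, next to C5, which is one end of the forming bond.

That leaves some open questions. How high is the barrier in each member? Where on the path does each transition state stand? What charge sits on C5 and on C4 at that point? And where does each step end?

Begin with the barrier. Here the level is ωB97M-V/def2-TZVP//B3LYP-D3(BJ)/def2-SVP in the gas phase, energies are told in electronic energy and a barrier is measured from the reactant at its lowest located minimum, save where something else is named. For this pair, going from the (trimethylsilyl)methyl member to the 3-methoxyphenyl member lowers the barrier in electronic energy above the reactant at its lowest located minimum at ωB97M-V/def2-TZVP//B3LYP-D3(BJ)/def2-SVP in the gas phase by 1.1 kcal/mol, from 11.3 kcal/mol to 10.2 kcal/mol.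

Now look at each transition state. The bond orders are of Wiberg's kind, in the IAO basis and the charges are IAO charges, at B3LYP-D3(BJ)/def2-SVP. Placed along the path from reactant to product, the transition state is early in both members. The atoms to look at then are the two ends of the new bond. At C5 and C4, the two members are about the same in the charge on C5 and the charge on C4, all at the transition state.

Each step ends in its ring, and the two products can be set side by side. The reaction energy in electronic energy between the reactant and the product, each at its lowest located minimum at ωB97M-V/def2-TZVP//B3LYP-D3(BJ)/def2-SVP in the gas phase for the (trimethylsilyl)methyl member, -43.5 kcal/mol, is higher than that for the 3-methoxyphenyl member, -47.1 kcal/mol.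

Taken again at the level of the geometries, the barrier in electronic energy above the reactant at its lowest located minimum at B3LYP-D3(BJ)/def2-SVP in the gas phase for the 3-methoxyphenyl member, 11.5 kcal/mol, is lower than that for the (trimethylsilyl)methyl member, 12.9 kcal/mol.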